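`N#CC[N:5]=[N+:2]=[N-:3].C/[CH:4]=[CH:7]\C#N>>C[C@@H:4]1[N:5](CC#N)[N:2]=[N:3][C@@H:7]1C#N`

`N#CC[N:5]=[N+:2]=[N-:3].CC/[CH:7]=[CH:4]\C>>CC[C@H:7]1[N:3]=[N:2][N:5](CC#N)[C@H:4]1C`

The pair shown is made of two reactions of a single class: from left to right as drawn, a 1,3-dipolar cycloaddition of an azide to an alkene each time.

One group is swapped between these two reactions: the cyano member carries a cyano group on C7, and the ethyl member carries an ethyl group on that same carbon. Reading the left-hand side of each, I see two molecules. One is the azide, a chain of N5, N2 and N3 with a cyanomethyl group on N5. The other is an alkene whose double bond joins C4 and C7, with a methyl group on C4. The right-hand side of each is one molecule built around a ring of five atoms, three nitrogens and two carbons. Two new bonds close that ring: N5-C4 and N3-C7. No pair of atoms bonded on the left is separated on the right. N5-N2 drops to a single bond, C4-C7 drops to a single bond, and the formal charges drawn on N2 and N3 are gone. The swapped group sits directly on C7, an atom whose bonds change. On the left, C7 is an alkene carbon; on the right, it is a ring carbon bonded to N3.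

Only the kind of energy changes; level and medium stay B3LYP-D3(BJ)/def2-SVP and the gas phase; which member has the lower, that is the more negative, reaction energy is said only for differences above 1.0 kcal/mol; either member's reaction energy is a difference between the separate, relaxed molecules of the two sides: right-hand side less left-hand side; structures are not part of the comparison: reactants and products are those of B3LYP-D3(BJ)/def2-SVP, and so are the harmonic frequencies; the conditions behind a free energy are an ideal gas at 1 atm for each molecule, and 298.15 K; where two molecules become one, the free motion of two is traded for vibration in one, and the entropy so lost puts the reaction energy in free energy above the electronic one.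

The reaction energies in electronic energy are -22.8 kcal/mol (the cyano member) and -32.6 kcal/mol (the ethyl member), so that the ethyl member lies 9.8 kcal/mol lower.

In free energy the cyano member shows a reaction energy of -5.2 kcal/mol, the ethyl member one of -13.9 kcal/mol; the two differ by 8.7 kcal/mol, with the ethyl member the lower.

The difference, the ethyl member's reaction energy less the cyano member's, is what a formal exchange would cost or give: the ethyl member's reaction forwards together with the cyano member's backwards.

The cyano member's reaction energy shifts by +17.6 kcal/mol between electronic energy and free energy; the ethyl member's shifts by +18.7 kcal/mol: the difference goes from -9.8 kcal/mol to -8.7 kcal/mol, a change of 1.1 kcal/mol.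

In this class, where 490 pairs of 505 reactions are counted, this change of the kind of energy shifts a reaction energy by 17.6 kcal/mol and the difference within a pair by 0.4 kcal/mol, median sizes; in eight pairs out of ten the difference changes by at most 0.7 kcal/mol; for the 350 pairs that can be ranked in electronic energy, the ranking in free energy is the same in 320, reversed in 1 and too close to call in 29; that count includes this pair.

If the pair is a new one of this class, the difference in free energy can be put equal to the one in electronic energy, a rule that is off by 0.7 kcal/mol or less eight times out of ten; the ranking is kept in 320 of 350 ranked pairs; the 0.4 kcal/mol of a difference compares with 17.6 kcal/mol for a reaction energy on its own: at least double; agreement between the two settings is counted; the accuracy of the harmonic treatment is a separate matter.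

For this pair the rule is off by 1.1 kcal/mol, a miss outside the 0.7 kcal/mol that covers eight pairs in ten; and the ethyl member keeps the lower reaction energy from electronic energy to free energy.

How often such an estimate holds was counted on some computed cases of the class; for further cases it may hold less often.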